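A: The forecaster had the structures, the bonds that change, the level and the medium, and it saw no number of the calculation. The step as drawn is `Br[C:7]1=[CH:1][CH:8]=[CH:4][C@H:2]1[SiH3:3]>>Br[C@@:7]1([SiH3:3])[CH:2]=[CH:4][CH:8]=[CH:1]1`.

B: What can be read off that drawing?

A: The ring has five carbon atoms. In the reactant C2 is the saturated ring carbon and bears the silyl group and a hydrogen. Its ring neighbour C7 bears bromine and has a double bond to C1. In the product C7 is the saturated carbon and bears both silyl group and bromine. Si3-C2 breaks and Si3-C7 forms. C2-C4 and C1-C8 rise to double bonds, while C7-C1 and C8-C4 drop to single bonds.

B: Name the step.

A: The step drawn here, read from left to right, is a [1,5]-sigmatropic shift of a silyl group around a cyclopentadiene ring.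

B: What was expected of the silicon on its way across?

A: The forecaster pictured silicon bridging C2 and C7. The forecaster reasoned that a large silicon with a long and polar bond to carbon would pay comparatively little for that bridge.

B: And the bromine on C7?

A: The forecaster argued that bromine would prefer a double-bond carbon, so the step should be somewhat uphill. The forecaster thought this should raise the barrier above that of an unsubstituted ring. The forecaster concluded that the ease of silyl migration would be partly offset by that uphill character.

B: Would that pull the transition state toward the product?

A: The forecaster expected the bridged and nearly symmetric nature of the shift to keep the transition state central.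

B: And the two distances to silicon?

A: Both should be stretched beyond a normal single bond, with the bond to C2 a touch shorter than the bond to C7. The forecaster reasoned that bromine at C7 would make the forming bond the longer one.

B: Now the calculation. Where does it place the silicon?

A: The path runs between Si3-C2 measuring 1.92 Å at the reactant end of the path and Si3-C7 measuring 1.92 Å at the product end of the path. The optimised saddle point has Si3-C7 measuring 2.17 Å at the transition state. The forecast of 2.40 Å for Si3-C7 was 0.23 Å too long. The breaking bond comes in with Si3-C2 measuring 2.18 Å. The forecast of 2.33 Å for Si3-C2 was 0.15 Å too long, which counts as a hit. Side by side, Si3-C7 at the transition state, 2.17 Å, and Si3-C2, 2.18 Å, are about the same.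

B: How far have the bonds come at that point?

A: By bond order is meant the Wiberg bond order in the IAO basis, by charge the IAO charge, at B3LYP-D3(BJ)/def2-SVP. The saddle point carries a bond order of 0.42 for Si3-C7 at the transition state and a bond order of 0.42 for Si3-C2. Around the ring, the bonds that end up double carry a bond order of 1.35 for C2-C4 and a bond order of 1.45 for C1-C8. The bonds that end up single carry a bond order of 1.32 for C7-C1 and a bond order of 1.43 for C8-C4. Si3-C7 has covered 50% of the way to its product bond order, and Si3-C2 has covered 51% of the way to its product bond order. On average the two forming and breaking bonds stand at 50% of their change in bond order. The calculation adds a synchronicity of 0.99 at the transition state. The blind forecast that the transition state would be central holds: this is a central transition state.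

B: What do the three atoms carry along the way?

A: Si3 carries a charge of 0.65 e on Si3 at the reactant end of the path and then a charge of 0.68 e on Si3 at the transition state. C2 carries a charge of -0.36 e on C2 at the reactant end of the path and then a charge of -0.24 e on C2 at the transition state. C7 carries a charge of -0.08 e on C7 at the reactant end of the path and then a charge of -0.17 e on C7 at the transition state.

B: That leaves the energy. What does the profile look like?

A: What follows is free energy (harmonic, 1 atm) at B3LYP-D3(BJ)/def2-TZVP on geometries from B3LYP-D3(BJ)/def2-SVP in the gas phase wherever nothing else is named, with each barrier counted from the reactant at its lowest located minimum. The path runs in one stage. For the step as a whole the calculation has a reaction energy of 2.4 kcal/mol in free energy (harmonic, 1 atm) between the separate, relaxed molecules of the two sides at B3LYP-D3(BJ)/def2-TZVP//B3LYP-D3(BJ)/def2-SVP in the gas phase.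

B: Does a surrounding continuum move the barrier?

A: Going from the gas phase to the SMD (solvation model based on density) continuum model of acetonitrile at B3LYP-D3(BJ)/def2-SVP, in electronic energy, moves the barrier, counted from the reactant at its lowest located minimum, by 0.1 kcal/mol, which counts as about the same. Going from the gas phase to the SMD (solvation model based on density) continuum model of toluene at B3LYP-D3(BJ)/def2-SVP, in electronic energy, moves the barrier, counted from the reactant at its lowest located minimum, by 0.1 kcal/mol, which counts as about the same.

B: And how high is the barrier itself, across the methods?

A: With the saddle point and the minima on both sides kept as optimised at B3LYP-D3(BJ)/def2-SVP, the barrier in free energy (harmonic, 1 atm) above the reactant at its lowest located minimum in the gas phase comes to 18.0 kcal/mol at B3LYP-D3(BJ)/def2-SVP, 18.4 kcal/mol at B3LYP/6-31G(d), 16.1 kcal/mol at M06-2X/6-31G(d), 17.6 kcal/mol at ωB97X-D/def2-TZVP and 17.6 kcal/mol at B3LYP-D3(BJ)/def2-TZVP. The blind forecast of 15.0 kcal/mol for the barrier in free energy (harmonic, 1 atm) above the reactant at its lowest located minimum at B3LYP-D3(BJ)/def2-TZVP//B3LYP-D3(BJ)/def2-SVP in the gas phase was 2.6 kcal/mol too low.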